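An ethyl group and an isocyano group sit on neighbouring carbons of a benzene ring in `[C-]#[N+]c1ccccc1CC`, and the labelled reaction is `CCc1cccc[c:9]1[N+:3]#[C-:1]>>CCc1cccc[c:9]1[C:1]#[N:3]`. The step drawn here, read from left to right, is a rearrangement of an isocyanide to a nitrile. The reacting ring carbon is C9, and it holds the isocyano group through the nitrogen atom N3. The outer atom of that group is the carbon C1, which is bonded to N3 alone. The two atoms are drawn with a triple bond between them, with a formal positive charge on N3 and a formal negative charge on C1. On one side of C9, the next ring carbon bears the ethyl group through its methylene end. On the other side, the next ring carbon bears a hydrogen atom. The three remaining ring carbons also bear hydrogen atoms, and the ring has six carbons on both sides of the arrow. Both molecules have the same atoms, and the drawing shows two bonds changing, both at C9. C9-C1 forms. C9-N3 breaks. Nothing changes in the ethyl group, and the four ring hydrogens stay where they are drawn. The product is `CCc1cccc[c:9]1[C:1]#[N:3]`, and what is new in it is the bond from the ring to carbon: C9 now bears C1, C1 bears C9 and the triple bond to N3, and N3 is the end atom of a cyano group. Neither atom of that group carries a formal charge.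
On geometries from B3LYP-D3(BJ)/def2-SVP throughout: electronic energies in the gas phase, with barriers from the reactant at its lowest located minimum. From B3LYP-D3(BJ)/def2-SVP to ωB97M-V/def2-TZVP this step's barrier goes from 42.0 kcal/mol to 36.9 kcal/mol: by -5.1 kcal/mol. Among the 192 steps of its class computed alike the median move is -5.0 kcal/mol; between -5.7 kcal/mol and -4.8 kcal/mol lie eight of ten: this step lies inside that span. In eight of ten or more of these steps the class's median, added to the barrier at B3LYP-D3(BJ)/def2-SVP, gave the barrier at ωB97M-V/def2-TZVP to within 0.7 kcal/mol: on a next step of the class computed alike allow for that much. On this step itself 42.0 kcal/mol with the median added gives 37.0 kcal/mol, 0.1 kcal/mol from the 36.9 kcal/mol at ωB97M-V/def2-TZVP: within that allowance.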